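Take the drawing, `N#Cc1cccc(-c2cccc[c:8]2[N+:1]#[C-:9])c1>>N#Cc1cccc(-c2cccc[c:8]2[C:9]#[N:1])c1`, and look at what sits on the reacting atoms. C8 is a carbon of a benzene ring and carries N1, and N1 in turn carries the terminal carbon C9, with a formal plus charge on N1 and a formal minus charge on C9. As drawn, from left to right, this step is a rearrangement of an isocyanide to a nitrile.

What else stands around C8? You find two ring neighbours: one bears a hydrogen, and the other bears the second benzene ring, attached through a single bond between two ring carbons. So the left-hand molecule is a biphenyl, with the isocyano group right beside the link between the rings. What does the second ring carry? It has a cyano group, and one ring carbon lies between the carbon bearing that group and the carbon of the link.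

Now the right-hand side. What molecule do you see there? It is a biphenyl with two cyano groups, one on each ring. On the ring of C8, the cyano group is attached through its carbon, C9. Which bond is new? C8-C9 forms. Which bond is gone? C8-N1 breaks. C8 is bonded to nitrogen on the left and to carbon on the right. And where is N1 on the right? It is the terminal atom, bonded to C9 alone, and the two formal charges of the left-hand side are gone.

By reaction energy is meant the difference between the reactant and the product, each at its lowest located minimum; electronic energies in the gas phase are used throughout; one set of geometries, optimised at B3LYP-D3(BJ)/def2-SVP, serves both levels. From B3LYP-D3(BJ)/def2-SVP to ωB97M-V/def2-TZVP this step's reaction energy goes from -19.3 kcal/mol to -19.9 kcal/mol; that is a shift of -0.6 kcal/mol. Over 192 counted steps of this class, the same change of level shifts the reaction energy by -0.5 kcal/mol in the median, by -0.6 kcal/mol to -0.3 kcal/mol in eight of ten; among those counted, this step lies at the lower end of that span. Given a further step of the class, take 0.5 kcal/mol off its reaction energy at B3LYP-D3(BJ)/def2-SVP to estimate the one at ωB97M-V/def2-TZVP, with a margin of 0.2 kcal/mol (how far the span above reaches from its median); the margin is on the shift between the two levels alone, not on how accurate either level is. Worked on this step, -19.3 kcal/mol less 0.5 kcal/mol makes -19.8 kcal/mol; at ωB97M-V/def2-TZVP the calculation gives -19.9 kcal/mol; the difference, 0.1 kcal/mol, is inside the margin.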